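`CC(C)(C)O[C:3]1=[C:7](C)[N:9](C)[C:1](=[O:5])[C:6]1=O`

A tert-butoxy group on C3, a methyl group on C7 and a methyl group on N9 are the groups that stand on the reacting atoms of `CC(C)(C)O[C:3]1=[C:7](C)[N:9](C)[C:1](=[O:5])[C:6]1=O>>CC(C)(C)O[C:3](/[C:7](C)=[N:9]/C)=[C:6]=O.[C-:1]#[O+:5]`. The step drawn here, read from left to right, is a loss of carbon monoxide from a pyrrole-2,3-dione to an imidoylketene. The starting dione is a ring of five atoms, running C3, C7, N9, C1, C6 and closed by the bond from C6 back to C3. C3 and C7 share the one carbon-carbon double bond of the ring. O5 sits on C1 as a carbonyl oxygen, and C6 carries a carbonyl oxygen of its own that bears no label, so two carbonyl carbons stand bonded to each other in the ring. The nitrogen N9 is joined to C7 and to C1, and it has its methyl group as third neighbour. C1 has just two ring neighbours, N9 and C6, and the step takes both of them away: N9-C1 breaks and C1-C6 breaks. Two bonds break and none forms as drawn. C1 departs with O5, and C1-O5 rises to a triple bond in carbon monoxide. The ring is gone, and what remains is an open chain. N9-C7 rises to a double bond, which gives a new carbon-nitrogen double bond with a methyl group at each end. C3-C7 drops to a single bond. C6-C3 rises to a double bond, so C6 now has double bonds to C3 and to its oxygen, and C3 keeps the tert-butoxy group. Barriers from the reactant at its lowest located minimum, in electronic energy, in the gas phase, on geometries optimised at B3LYP-D3(BJ)/def2-SVP. 48.3 kcal/mol at M06-2X/def2-TZVP, 48.3 kcal/mol at ωB97M-V/def2-TZVP: this step's barrier moves by 0.0 kcal/mol between the two. The 84 steps of its class computed alike show +0.1 kcal/mol in the median for that change, eight of ten between -0.3 kcal/mol and +0.5 kcal/mol: this step lies inside that span. A small median move, +0.1 kcal/mol: on a next step of this class computed alike allow for 0.4 kcal/mol around the barrier at M06-2X/def2-TZVP with the median added: so near the sum came to the barrier at ωB97M-V/def2-TZVP in eight of ten or more of these steps. Held against this step: the sum, 48.4 kcal/mol, lies 0.1 kcal/mol from the barrier at ωB97M-V/def2-TZVP, 48.3 kcal/mol: inside the allowance.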